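In `C[O:3][CH2:2]/[CH:1]=[CH:8]/O>>C[O:3][CH:8](O)[CH:1]=[CH2:2]`, C2-O3 is the bond to be broken and C8-O3 the new bond to be made. What changes in this step is this: a carbon-oxygen bond forms, a carbon-oxygen bond breaks, a carbon-carbon single bond becomes a double bond and a carbon-carbon double bond becomes a single bond; the class of this step holds steps that start from one molecule, taken from two public data sets and computed anew, that share one pattern of such changes with it. The sorting looks at the changing bonds and at which of them share an atom, at nothing beyond in the molecule; the members hold up to 10 non-hydrogen atoms. The reactant is an open-chain enol with a methyl ether at the far end of its three-carbon chain. Six non-hydrogen atoms make up the molecule, and four of them are reacting atoms: C1, C2, C8 and O3. C8 is the enol carbon: it bears the hydroxyl group and one hydrogen, and a double bond joins it to C1. C1 bears one hydrogen and is joined to C2 by a single bond. The double bond is drawn trans, with C2 and the hydroxyl group on opposite sides. C2 is a methylene carbon bonded to O3, the ether oxygen, which carries the methyl group. Three bonds separate O3 from C8 along the chain. At the saddle point the reacting atoms form a ring of four atoms. C2-O3 breaks, C8-O3 forms, C8-C1 drops to a single bond and C2-C1 rises to a double bond. The product is a hemiacetal: C8 now bears the hydroxyl group, the methoxy group and one hydrogen, and the new double bond gives the chain a methylene end at C2. Gas phase, electronic energies, barriers from the minimum at the reactant end of the path; the geometries come from B3LYP-D3(BJ)/def2-SVP. This step's barrier is 67.2 kcal/mol at M06-2X/def2-TZVP and 62.4 kcal/mol at ωB97M-V/def2-TZVP: it moves by -4.8 kcal/mol. The 302 steps of its class computed alike show -3.6 kcal/mol in the median for that change, eight of ten between -4.7 kcal/mol and -2.9 kcal/mol: this step lies under the lower end of that span. For a next step of this class computed alike, add the class's median to its barrier at M06-2X/def2-TZVP and allow 1.1 kcal/mol either way for the barrier at ωB97M-V/def2-TZVP: the sum lay that near in eight of ten or more of the steps counted. Taken as it is, this step's barrier at M06-2X/def2-TZVP misses the one at ωB97M-V/def2-TZVP by 4.8 kcal/mol; the class's median added gives a sum of 63.6 kcal/mol, 1.2 kcal/mol away: outside the allowance. This step belongs to the 302 steps counted.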